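`Fc1ccc([C:1]#[N+:3][O-:5])cc1.CO[C:4]#[CH:8]`

Two bonds have to be made, C1-C8 and O5-C4, in the reaction `Fc1ccc([C:1]#[N+:3][O-:5])cc1.CO[C:4]#[CH:8]>>CO[c:4]1[o:5][n:3][c:1](-c2ccc(F)cc2)[cH:8]1`, and none is drawn as breaking. As drawn, from left to right, this step is a 1,3-dipolar cycloaddition of a nitrile oxide to an alkyne.

The nitrile oxide `Fc1ccc([C:1]#[N+:3][O-:5])cc1` has C1 joined by a triple bond to N3, and N3 carries O5. N3 bears the formal positive charge and O5 the formal negative charge. C1 also carries the fluorophenyl ring, whose fluorine stands opposite the ring carbon bound to C1. The alkyne `CO[C:4]#[CH:8]` has C4 joined by a triple bond to C8. C4 carries the methoxy group, and C8 is the terminal carbon with its hydrogen.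

The product `CO[c:4]1[o:5][n:3][c:1](-c2ccc(F)cc2)[cH:8]1` contains a five-membered ring. That ring runs from C4 through O5, N3 and C1 to C8, and C8 is bonded back to C4. C1-N3 and C8-C4, drawn as triple bonds on the left, are ring bonds on the right. O5, bonded to N3 alone in the nitrile oxide, is bonded to both N3 and C4 in the product, and the formal charges on N3 and O5 are gone. The methoxy group remains on C4, the fluorophenyl ring on C1 and the hydrogen on C8.

The drawing fixes the two ends of the step and leaves the route between them open. Unless something else is named, barriers are counted from the complex of the two partners and given in electronic energy, in the gas phase, at B3LYP-D3(BJ)/def2-SVP. Bond orders are Wiberg bond orders in the IAO basis and charges are IAO charges.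

Where does the transition state lie? 17% of the stretch of the path in which the bonds change lies before the transition state. The atoms to look at are C1 with C8, then O5 with C4: at 17% of the stretch of the path in which the bonds change, the electronic energy at B3LYP-D3(BJ)/def2-SVP in the gas phase is 15.2 kcal/mol above the complex of the two partners, with C1-C8 at 2.17 Å (bond order 0.28), O5-C4 at 2.65 Å (0.13). The computed path has a barrier of 15.2 kcal/mol in electronic energy above the complex of the two partners at B3LYP-D3(BJ)/def2-SVP in the gas phase. Beside it stands a barrier of 18.7 kcal/mol in electronic energy above the complex of the two partners at ωB97M-V/def2-TZVP//B3LYP-D3(BJ)/def2-SVP in the gas phase.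

How far have the two forming bonds come at the transition state? Early or late is judged here by the bond orders: on average the two forming bonds have come 17% of their way at the transition state (early under 40%, late over 60%), which makes it early; the place on the way, in per cent of the stretch, is a second measure.

Do C1-C8 and O5-C4 change together, or one after the other? Along the path C1-C8 changes before O5-C4. The path has a single stage.

Next the eye goes to the same two pairs, C1 with C8 and O5 with C4: at 48% of the stretch of the path in which the bonds change, the electronic energy at B3LYP-D3(BJ)/def2-SVP in the gas phase is 6.8 kcal/mol below the complex of the two partners, with C1-C8 at 1.67 Å (bond order 0.88), O5-C4 at 2.33 Å (0.41). The point at 48% of that stretch is not the path's end: its energy stands 76.9 kcal/mol above the minimum at the product end of the path. The calculation gives a -83.7 kcal/mol reaction energy in electronic energy between the minima at the two ends of the path at B3LYP-D3(BJ)/def2-SVP in the gas phase.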